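Here is the step I am stuck on, `C/[N+:3]([CH2-:9])=[CH:1]/C.[CH2:8]=[CH2:7]>>C[N:3]1[CH2:9][CH2:7][CH2:8][C@H:1]1C`: how high is its barrier, and what does its transition state look like?

The forecaster pictured the left-hand structure as a very electron-rich dipole with a high-lying frontier orbital. It judged the right-hand molecule to be unactivated. Before we follow that reasoning further, let us name what you have drawn. The step drawn here, read from left to right, is a 1,3-dipolar cycloaddition of an azomethine ylide to an alkene. Partner A is `[CH2-:9]/[N+:3](C)=[CH:1]\C`, which bears C1, N3 and C9, and partner B is `[CH2:8]=[CH2:7]`, which bears C7 and C8.

Look at partner A first. C9 is a bare methylene end, C1 carries a methyl group and a hydrogen, and N3 carries the other methyl group. Partner B is two methylene carbons joined by a double bond. Reading across the arrow, C1-C8 forms and C9-C7 forms, so the product closes a five-membered ring of N3, C1, C8, C7 and C9. C1-N3 and C8-C7 each drop to a single bond.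

Now back to the forecaster. The forecaster expected a small frontier gap between these partners. It reasoned that the step should be strongly exothermic, since two pi bonds would give way to two new single bonds and a ring. The forecaster judged that a parent dipole of this kind would add very readily, and it expected the methyl groups to change that only slightly. All of this should push the barrier low and make the transition state early. Long forming bonds would go with such a transition state.

The two ends of partner A should differ. The forecaster reasoned that the methyl group on C1 would lower the orbital coefficient there relative to C9. It assumed that partner B would contribute no bias of its own. It expected C9 to lead, so C9-C7 should be shorter at the transition state than C1-C8.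

Let us now go through the calculation one item at a time, and keep your drawing beside you. Begin with the frontier orbitals of the two partners. Partner A has the HOMO of partner A at -4.1 eV at B3LYP-D3(BJ)/def2-SVP, and partner B has the LUMO of partner B at 0.1 eV at B3LYP-D3(BJ)/def2-SVP. The gap from the HOMO of partner A to the LUMO of partner B at B3LYP-D3(BJ)/def2-SVP, 4.2 eV, is smaller than the gap from the HOMO of partner B to the LUMO of partner A at B3LYP-D3(BJ)/def2-SVP, 7.7 eV.

Energies come next, and every one of them needs a stated convention. What follows is electronic energy at ωB97M-V/def2-TZVP on geometries from B3LYP-D3(BJ)/def2-SVP in the gas phase, with each barrier counted from the separated molecules, wherever nothing else is named. For the whole step the calculation puts the balance at a -72.6 kcal/mol reaction energy in electronic energy between the separate, relaxed molecules of the two sides at ωB97M-V/def2-TZVP//B3LYP-D3(BJ)/def2-SVP in the gas phase. Your first question concerns the barrier, and there are two ways to state it. The saddle point stands at a 3.9 kcal/mol barrier in electronic energy above the complex of the two partners at ωB97M-V/def2-TZVP//B3LYP-D3(BJ)/def2-SVP in the gas phase. The second figure for the same saddle point is a -0.1 kcal/mol barrier in electronic energy above the separated molecules at ωB97M-V/def2-TZVP//B3LYP-D3(BJ)/def2-SVP in the gas phase. The blind forecast of 9.0 kcal/mol for the barrier in electronic energy above the separated molecules at ωB97M-V/def2-TZVP//B3LYP-D3(BJ)/def2-SVP in the gas phase proved 9.1 kcal/mol too high. Counted from the separated molecules this barrier is negative: the two first bind to a complex 4.0 kcal/mol below them, and the saddle point still lies below where they started.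

Your second question concerns the geometry, so take the forming bonds one at a time. On the side of C1, the optimised saddle point has C1-C8 at 2.44 Å at the transition state. The forecast of 2.35 Å for C1-C8 proved 0.09 Å too short, which counts as a hit. On the side of C9, the same saddle point has C9-C7 at 2.50 Å. The forecast of 2.20 Å for C9-C7 proved 0.30 Å too short. C1-C8 at the transition state, 2.44 Å, is shorter than C9-C7, 2.50 Å. The forecast that C9-C7 would be the shorter of the two does not hold. The finished ring has C1-C8 at 1.56 Å at the product end of the path and C9-C7 at 1.55 Å.

We now need a way of counting bonds and charge. Charges are IAO charges and bond orders are Wiberg bond orders in the IAO basis, at B3LYP-D3(BJ)/def2-SVP. The two forming bonds show a bond order of 0.26 for C1-C8 at the transition state and a bond order of 0.27 for C9-C7. Further bonds of the reacting atoms show a bond order of 1.31 for C1-N3, a bond order of 1.70 for C8-C7 and a bond order of 1.32 for C9-N3. On average the two forming bonds stand at 23% of their change in bond order. In the same structure, partner A has given up 0.14 e of charge at the transition state, and partner B has taken up 0.14 e of charge at the transition state. Along the path C1-C8 and C9-C7 change together.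

That leaves the look of the saddle point. The blind forecast that the transition state would be early holds: the saddle point is early.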